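What could the forecaster see, and what could it not? It saw the structures, the bonds that change, the level and the medium, and it saw no number of the calculation. The step is drawn as `C[c:9]1[n:6][n:8][n:5](-c2ccccc2C=O)[n:1]1>>C[C:9]#[N+:1][N-:5]c1ccccc1C=O.[N:6]#[N:8]`. The step drawn here, read from left to right, is a loss of dinitrogen from a 2,5-disubstituted tetrazole to a nitrile imine.

What can anyone read off this drawing? The ring holds five atoms: C9, N1, N5, N8 and N6. C9 carries a methyl group. N5 carries a benzene ring with an aldehyde group in the ortho position. C9-N6 and N5-N8 break, and N6 and N8 leave as dinitrogen. C9, N1 and N5 remain as an open chain. The drawing gives that chain a triple bond C9-N1, a formal positive charge on N1 and a formal negative charge on N5.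

The forecaster reasoned that both bonds would break at once. It argued that the gain from forming dinitrogen would be offset by the cost of opening the ring and of making a high-energy dipole. The methyl group on C9 was thought to help hardly at all. The forecaster expected the aryl group on N5 to spread the developing negative charge. It expected the aldehyde group to pull further on that charge and to give some stabilisation. The forecaster reasoned from these points to one figure for the barrier.

The lengths at the saddle point would have to be guessed from the same drawing. The forecaster expected C9-N6 to stretch the more, since C9 would have to rehybridize toward a linear triple bond. It expected N5-N8 to stretch the less, since N5 would still partly hold the departing nitrogen. The forecaster concluded that the transition state should be central, since the ring would give up its stabilisation before the dinitrogen triple bond had formed.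

Every energy needs a stated footing. The level is ωB97M-V/def2-TZVP//B3LYP-D3(BJ)/def2-SVP in the gas phase and the energies are given in electronic energy, unless something else is named; a barrier is counted from the minimum at the reactant end of the path. What separates the two ends of the path? The calculation reports a reaction energy in electronic energy between the minima at the two ends of the path at ωB97M-V/def2-TZVP//B3LYP-D3(BJ)/def2-SVP in the gas phase that comes to 14.0 kcal/mol. And how high is the climb? The path has a barrier in electronic energy above the minimum at the reactant end of the path at ωB97M-V/def2-TZVP//B3LYP-D3(BJ)/def2-SVP in the gas phase that comes to 43.8 kcal/mol. The blind forecast of 37.0 kcal/mol for the barrier in electronic energy above the minimum at the reactant end of the path at ωB97M-V/def2-TZVP//B3LYP-D3(BJ)/def2-SVP in the gas phase lies 6.8 kcal/mol under the calculated value.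

Is the structure at the top a genuine saddle point, and what motion does it carry? The optimised structure has a single imaginary frequency of 452i cm-1. C9-N6 makes up 88% of the stretching of the two breaking bonds in the imaginary mode, and N5-N8 makes up 12% of the stretching of the two breaking bonds in the imaginary mode.

What do the breaking bonds measure? The calculation has C9-N6 at 1.36 Å at the reactant end of the path and C9-N6 at 1.76 Å at the transition state. The forecast of 2.05 Å for C9-N6 is 0.29 Å longer than the calculated value. The other ring bond in question shows N5-N8 at 1.33 Å at the reactant end of the path and N5-N8 at 2.20 Å at the transition state. The forecast of 1.88 Å for N5-N8 is 0.32 Å shorter than the calculated value.

Lengths alone leave open how far each bond has travelled, and that needs a further measure. Bond orders are Wiberg bond orders in the IAO basis and charges are IAO charges, at B3LYP-D3(BJ)/def2-SVP. The saddle point carries a C9-N6 bond order of 0.54 at the transition state and an N5-N8 bond order of 0.29. What of C9-N1 and N8-N6? Here the calculation finds a C9-N1 bond order of 1.93 and an N8-N6 bond order of 2.52. As for the sequence, along the path N5-N8 changes before C9-N6, and along the path the bonds change in one stage. C9-N6 has covered 59% of the way to its product bond order at the transition state, and N5-N8 has covered 77% of the way to its product bond order. The two breaking bonds have made 68% of their change in bond order on average. The blind forecast that the transition state would be central does not hold: the transition state is late.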